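How high is the barrier for `c1coc([C:6]#[C:1][CH2:7][O:9][CH:2]=[CH2:5])c1>>c1coc([C:6]([CH2:5][CH:2]=[O:9])=[C:1]=[CH2:7])c1`, and what does its transition state look like?

Seeing these structures, the forecaster pictured a ring of reacting atoms through which every bond change would run in one concerted shift. As drawn, from left to right, this step is a propargyl Claisen-type [3,3]-sigmatropic rearrangement to an allene.

Let us read the drawing slowly. O9 links the vinyl group, made of C2 and C5, to C7. C7 is the methylene joined to the alkyne carbon C1, and the other alkyne carbon, C6, carries the furan ring. Going to the product, C5-C6 forms and O9-C7 breaks, so C5, C2, O9, C7, C1 and C6 make up the ring of six atoms. C2-O9 rises to a double bond and C5-C2 drops to a single bond. C7-C1 rises to a double bond, and the triple bond C1-C6 ends as a double bond of the allene.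

Now take the height of the climb. The forecaster argued that the linear alkyne would have to bend toward the allene geometry, and that this bending would push the barrier up slightly. The furan ring on C6 should ease the partial charge or radical character expected at that carbon. The forecaster mistakenly thought that the lone pair of O9, which in fact donates into the vinyl group, would donate into that oxygen's own breaking bond. The forecaster concluded that these two effects, the furan's help and this supposed donation, would lower the barrier a little.

The same kind of thinking went into the geometry. The forecaster reasoned that oxygen would release C7 readily. The linear carbon C6 should be reluctant to accept C5 until its geometry had bent. The forecaster therefore expected O9-C7 to be clearly stretched and C5-C6 to be still long. Both distances should lie roughly midway between their reactant and product values, and that would put the saddle point in the middle of the path.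

Let us turn to the calculation, beginning with its conventions. The level is ωB97M-V/def2-TZVP//B3LYP-D3(BJ)/def2-SVP in the gas phase, the energies are given in electronic energy and a barrier is counted from the minimum at the reactant end of the path, unless something else is named.

For the climb itself, the calculation gives a 31.1 kcal/mol barrier in electronic energy above the minimum at the reactant end of the path at ωB97M-V/def2-TZVP//B3LYP-D3(BJ)/def2-SVP in the gas phase. The blind forecast of 30.0 kcal/mol for the barrier in electronic energy above the minimum at the reactant end of the path at ωB97M-V/def2-TZVP//B3LYP-D3(BJ)/def2-SVP in the gas phase proved 1.1 kcal/mol too low, which counts as a hit. The step as a whole comes with a reaction energy of -21.8 kcal/mol in electronic energy between the minima at the two ends of the path at ωB97M-V/def2-TZVP//B3LYP-D3(BJ)/def2-SVP in the gas phase.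

Next come the distances. The new carbon-carbon bond ends up as C5-C6 at 1.52 Å at the product end of the path, and the optimised saddle point has C5-C6 at 2.20 Å at the transition state. The forecast of 2.25 Å for C5-C6 proved 0.05 Å too long, which counts as a hit. The carbon-oxygen bond starts from O9-C7 at 1.42 Å at the reactant end of the path and stands at O9-C7 at 1.81 Å at the transition state. The forecast of 1.97 Å for O9-C7 proved 0.16 Å too long.

How far have the bonds come at the saddle point? The bond orders are of Wiberg's kind, in the IAO basis and the charges are IAO charges, at B3LYP-D3(BJ)/def2-SVP. The two bonds that form and break carry a bond order of 0.33 for C5-C6 at the transition state and a bond order of 0.51 for O9-C7. Around the ring, the computed structure also has a bond order of 1.36 for C2-O9 and a bond order of 1.38 for C7-C1. Beside these stand a bond order of 1.51 for C5-C2 and a bond order of 2.28 for C1-C6.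

The atoms of the breaking bond have charges to look at as well. O9 starts with -0.33 e on O9 at the reactant end of the path and carries -0.39 e on O9 at the transition state. C7 starts with -0.05 e on C7 at the reactant end of the path and carries -0.12 e on C7 at the transition state.

Now the progress of the two main bonds. C5-C6 stands at 34% of its change in bond order, and O9-C7 stands at 46% of its change in bond order. The two forming and breaking bonds have made 40% of their change in bond order on average. The blind forecast that the transition state would be central does not hold: the saddle point is early.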